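`FC(F)(F)/[N:3]=[CH:5]/[C:6]1=[C:2]([CH3:8])CCC1>>FC(F)(F)[NH:3]/[CH:5]=[C:6]1/CCC[C:2]1=[CH2:8]`

`C1CC(/[N:3]=[CH:5]/[C:6]2=[C:2]([CH3:8])CCC2)C1>>C1CC([NH:3]/[CH:5]=[C:6]2/CCC[C:2]2=[CH2:8])C1`

Each of the two reactions drawn here, read from left to right, is a [1,5] sigmatropic shift of hydrogen from a methyl group, cis to the imine carbon and facing the lone pair of nitrogen, to the nitrogen of a 1-azadiene, giving a dienamine.

Both reactions share the same reacting chain and the same carbocyclic frame. Each reactant is a cyclopentene with a substituent on each carbon of its ring double bond. That double bond runs between C2 and C6. C2 bears a methyl group, whose carbon C8 holds the migrating hydrogen H8, and C6 bears the imine carbon C5, which is double-bonded to N3. In both reactions the H8-N3 bond forms and the H8-C8 bond breaks. Along the chain between these two sites, the drawn double bonds change places: C8-C2 rises to a double bond, C6-C5 rises to a double bond, C2-C6 drops to a single bond and C5-N3 drops to a single bond. The one group that differs stands on N3: a trifluoromethyl group in the trifluoromethyl member, a cyclobutyl group in the cyclobutyl member. It is attached directly to an atom that gains a bond, and its own bonds are drawn alike on both sides of each reaction. Each product is a dienamine in which N3 holds the former H8, the varied group and C5, and C8 is a methylene end on the ring.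

A gap is called only where it is larger than 1.0 kcal/mol; both members' barriers are counted from the reactant at its lowest located minimum; the geometries come from B3LYP-D3(BJ)/def2-SVP for both levels; the barriers are given in electronic energy, in the gas phase. The trifluoromethyl member's barrier stands at 30.2 kcal/mol and the cyclobutyl member's at 29.4 kcal/mol at B3LYP-D3(BJ)/def2-SVP; with 0.8 kcal/mol between the two, the barriers are too close to call. At B3LYP-D3(BJ)/def2-TZVP one finds a barrier of 32.8 kcal/mol for the trifluoromethyl member and of 31.7 kcal/mol for the cyclobutyl member; the cyclobutyl member's is the lower by 1.1 kcal/mol. Set against B3LYP-D3(BJ)/def2-SVP, B3LYP-D3(BJ)/def2-TZVP moves the trifluoromethyl member's barrier by +2.6 kcal/mol and the cyclobutyl member's by +2.3 kcal/mol; with its sign, as the cyclobutyl member's barrier less the trifluoromethyl member's, the gap reads -0.8 kcal/mol and then -1.1 kcal/mol: a move of 0.3 kcal/mol. Across 188 counted pairs of 146 reactions in this class, the sizes of the moves have these medians: 1.7 kcal/mol for a barrier, 0.3 kcal/mol for a gap; for eight of ten gaps the move is 0.9 kcal/mol or less; of the 106 pairs with a called gap at B3LYP-D3(BJ)/def2-SVP the order is the same at B3LYP-D3(BJ)/def2-TZVP for 96, the other way round for none and too close to call for 10; the class's count takes in this pair too. When a further pair of the class is taken up, the gap at B3LYP-D3(BJ)/def2-SVP carries over to B3LYP-D3(BJ)/def2-TZVP as it is, within 0.9 kcal/mol in eight cases of ten; a barrier by itself moves by 1.7 kcal/mol in the median, at least twice as far as a gap (0.3 kcal/mol); the 0.9 kcal/mol comes from the spread of the gaps' moves and says nothing of the error of either level. Worked on this pair: a move of 0.3 kcal/mol, within the allowance of 0.9 kcal/mol; too close to call at B3LYP-D3(BJ)/def2-SVP, the pair's order is called at B3LYP-D3(BJ)/def2-TZVP: the cyclobutyl member has the lower barrier.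

How often such an estimate holds was counted on some computed cases of the class; for further cases it may hold less often.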